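The forecaster had the structures, the bonds that change, the level and the medium to work from, and not one number from the calculation. The drawing it looked at is `C[B:2](C)[CH2:4]/[CH:6]=[CH:9]/c1cccnc1>>C[B:2](C)[C@H:9](c1cccnc1)[CH:6]=[CH2:4]`. As drawn, from left to right, this step is a 1,3-borotropic shift of an allylboron compound. On the left, boron carries two methyl groups and is bonded to C4, a methylene carbon. C4 is joined to C6, C6 is double-bonded to C9, and C9 carries the pyridine ring. On the right, boron is bonded to C9, which still holds the ring, and C4 and C6 make up a terminal vinyl group. B2-C9 forms and B2-C4 breaks, while C4-C6 rises to a double bond and C6-C9 drops to a single bond.

The forecaster reasoned that the empty orbital on boron would let the atom reach across the chain. The forecaster pictured a bridged arrangement with boron in contact with C4 and C9 at once. The forecaster argued that the reactant keeps its double bond in conjugation with the pyridine ring and that the product gives this up. That loss should pull the transition state toward the product, and the forecaster concluded that it would lie late. The forecaster reasoned that the ring at C9 would stabilize negative charge on the allyl ends and would keep the barrier from climbing. It thought the two methyl groups on boron would add a little to the barrier. The forecaster guessed a barrier height and a length for each of the two boron-carbon bonds at the transition state.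

Now to the calculation. Energies are given in electronic energy at ωB97M-V/def2-TZVP//B3LYP-D3(BJ)/def2-SVP in the gas phase, unless something else is named, and a barrier is counted from the reactant at its lowest located minimum. For this shift it gives a 13.8 kcal/mol barrier in electronic energy above the reactant at its lowest located minimum at ωB97M-V/def2-TZVP//B3LYP-D3(BJ)/def2-SVP in the gas phase. The blind forecast of 17.0 kcal/mol for the barrier in electronic energy above the reactant at its lowest located minimum at ωB97M-V/def2-TZVP//B3LYP-D3(BJ)/def2-SVP in the gas phase came out 3.2 kcal/mol too high. The calculation also has a reaction energy of 4.6 kcal/mol in electronic energy between the separate, relaxed molecules of the two sides at ωB97M-V/def2-TZVP//B3LYP-D3(BJ)/def2-SVP in the gas phase.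

Next, the geometry. For the finished bond to boron the calculation has B2-C9 measuring 1.60 Å at the product end of the path. On the way there the optimised structure has B2-C9 measuring 1.77 Å at the transition state. The forecast of 2.10 Å for B2-C9 came out 0.33 Å too long. The bond that goes away starts with B2-C4 measuring 1.59 Å at the reactant end of the path. From there the calculation comes to B2-C4 measuring 1.96 Å at the transition state. The forecast of 2.25 Å for B2-C4 came out 0.29 Å too long.

Lengths are one measure of a bond and bond orders are another. Charges are IAO charges and bond orders are Wiberg bond orders in the IAO basis, at B3LYP-D3(BJ)/def2-SVP. For the two bonds to boron the calculation shows a bond order of 0.62 for B2-C9 at the transition state and a bond order of 0.47 for B2-C4. The carbon chain shows a bond order of 1.38 for C4-C6 and a bond order of 1.16 for C6-C9. On the atom that moves, the computed structures have B2 with a charge of 0.35 e at the reactant end of the path, and next B2 with a charge of 0.21 e at the transition state.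

How far along is the step at its highest point? B2-C9 has covered 66% of the way to its product bond order. B2-C4 has covered 53% of the way to its product bond order. The two forming and breaking bonds have made 60% of their change in bond order on average. The two bonds to boron come with a synchronicity of 0.89 at the transition state. Along the path the bonds change in one stage. The blind forecast that the transition state would be late does not hold: the transition state is central.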